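How high is the barrier for the addition of `O=C=CBr` to `O=Cc1ccc(F)cc1`, and what does the figure become in each kind of energy?

In `O=[C:5]=[CH:3]Br` the carbon C3 carries bromine and one hydrogen and is doubly bonded to C5, which also holds a doubly bonded terminal oxygen. In `Fc1ccc([CH:7]=[O:8])cc1` the carbon C7 carries one hydrogen and the para-fluorophenyl ring and is doubly bonded to O8. Two bonds form in this step, C3-C7 and C5-O8. C3-C5 drops to a single bond and C7-O8 drops to a single bond. The product `O=C1O[C@H](c2ccc(F)cc2)[C@@H]1Br` is a four-membered lactone with bromine and the aryl ring on neighbouring ring carbons.

From the structures the forecaster reasoned that O8 would attack C5 and that C3 would close onto C7 later. It expected the bromine on C3 to make the ketene more electrophilic and to stabilize the charge developing at C3. Both effects should lower the barrier relative to a bare ketene. The forecaster judged that the effects of the para-fluorophenyl group on C7 would roughly cancel. The forecaster assumed that neither partner would have a Lewis acid to activate it. For the overall change the forecaster reasoned that turning two pi bonds into two sigma bonds would be strongly favourable, but that the four-membered ring and the strong carbon-oxygen pi bond of the aldehyde would cost part of that gain.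

The level is ωB97M-V/def2-TZVP//B3LYP-D3(BJ)/def2-SVP in the gas phase and the energies are given in electronic energy, unless something else is named; a barrier is counted from the separated molecules. For the saddle point the calculation finds a 20.1 kcal/mol barrier in electronic energy above the separated molecules at ωB97M-V/def2-TZVP//B3LYP-D3(BJ)/def2-SVP in the gas phase. The blind forecast of 28.0 kcal/mol for the barrier in electronic energy above the separated molecules at ωB97M-V/def2-TZVP//B3LYP-D3(BJ)/def2-SVP in the gas phase was 7.9 kcal/mol too high.

The same saddle point can be quoted in other kinds of energy, taken here one at a time. With zero-point energy included, the computed value is a 21.3 kcal/mol barrier in electronic energy with zero-point energy above the separated molecules at ωB97M-V/def2-TZVP//B3LYP-D3(BJ)/def2-SVP in the gas phase. In enthalpy the calculation has a 20.7 kcal/mol barrier in enthalpy above the separated molecules at ωB97M-V/def2-TZVP//B3LYP-D3(BJ)/def2-SVP in the gas phase. Going from electronic energy to enthalpy at B3LYP-D3(BJ)/def2-SVP in the gas phase moves the barrier, counted from the separated molecules, by 0.7 kcal/mol, which counts as about the same.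

The free energy of activation is the free energy of the saddle point minus that of the separated molecules in their standard state. In its harmonic form it comes out as a 33.9 kcal/mol barrier in free energy (harmonic, 1 atm) above the separated molecules at ωB97M-V/def2-TZVP//B3LYP-D3(BJ)/def2-SVP in the gas phase. Going from electronic energy to free energy (harmonic, 1 atm) at B3LYP-D3(BJ)/def2-SVP in the gas phase raises the barrier, counted from the separated molecules, by 13.9 kcal/mol. Treating the low modes after Grimme brings a 34.9 kcal/mol barrier in free energy (low modes after Grimme, 1 atm) above the separated molecules at ωB97M-V/def2-TZVP//B3LYP-D3(BJ)/def2-SVP in the gas phase. With the molar standard state, the harmonic treatment stands at a 32.0 kcal/mol barrier in free energy (harmonic, 1 M) above the separated molecules at ωB97M-V/def2-TZVP//B3LYP-D3(BJ)/def2-SVP in the gas phase, and the Grimme treatment gives a 33.0 kcal/mol barrier in free energy (low modes after Grimme, 1 M) above the separated molecules at ωB97M-V/def2-TZVP//B3LYP-D3(BJ)/def2-SVP in the gas phase.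

The ring closure itself comes with a reaction energy in electronic energy between the separate, relaxed molecules of the two sides at ωB97M-V/def2-TZVP//B3LYP-D3(BJ)/def2-SVP in the gas phase that comes to -32.2 kcal/mol. The blind forecast of -20.0 kcal/mol for the reaction energy in electronic energy between the separate, relaxed molecules of the two sides at ωB97M-V/def2-TZVP//B3LYP-D3(BJ)/def2-SVP in the gas phase was 12.2 kcal/mol too high.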